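How far have the forming bonds of this step come at its saddle point, how does that go with the reaction energy, and where does this step stand among its like?

At the reactant end of the path, before any bond has started to change, two separate molecules are present, and the step as drawn runs `C[C:5](=[O:8])[C:9](CC#N)=[C:10]=[O:3].FC(F)(F)[CH:7]=[O:4]>>C[C:5]1=[C:9](CC#N)[C:10](=[O:3])[O:4][C@@H:7](C(F)(F)F)[O:8]1`. As drawn, from left to right, this step is a [4+2] cycloaddition of an alpha-oxoketene with a carbonyl compound to a 1,3-dioxin-4-one.

The oxoketene is `C[C:5](=[O:8])[C:9](=[C:10]=[O:3])CC#N`. Its ketene unit runs from C9 through C10 to O3, and C9-C10 and C10-O3 are both drawn double. C10 bears nothing beyond C9 and O3. C9 carries a cyanomethyl group, whose methylene carbon stands between C9 and the cyano group. C9 is also joined by a single bond to C5, the ketone carbon. C5 carries a methyl group and is doubly bonded to O8. The four atoms O8, C5, C9 and C10 thus form an unbranched chain within the oxoketene, with a methyl group on C5 and a cyanomethyl group on C9.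

The aldehyde is `[O:4]=[CH:7]C(F)(F)F`. Its carbon C7 is doubly bonded to O4 and carries one hydrogen and a trifluoromethyl group. O4 bears no other group.

Two bonds form, and each joins the two molecules. O8-C7 links the ketone oxygen to the aldehyde carbon. C10-O4 links the central ketene carbon to the aldehyde oxygen. The other changes lie within the two molecules. C5-C9 rises to a double bond. O8-C5 drops to a single bond. C9-C10 drops to a single bond. C7-O4 drops to a single bond. O3 stays on C10 as a carbonyl oxygen. No atom leaves either molecule.

The product end of the path is `C[C:5]1=[C:9](CC#N)[C:10](=[O:3])[O:4][C@@H:7](C(F)(F)F)[O:8]1`. It holds a ring of six atoms, which runs C5, C9, C10, O4, C7, O8 and back to C5. C5 keeps its methyl group and C9 its cyanomethyl group, and these two ring carbons now share the double bond. C10 is the carbonyl carbon of the ring and is bonded to O4. C7 keeps its hydrogen and its trifluoromethyl group, stands between the ring oxygens O4 and O8, and is drawn as a stereocentre.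

Energies are electronic, at B3LYP-D3(BJ)/def2-SVP in the gas phase, counted from the complex of the two partners; how far a bond has come means the share made of its change in Wiberg bond order between the path's two ends. This step's barrier is 4.4 kcal/mol and its reaction energy -31.4 kcal/mol. At the saddle point O8-C7 measures 2.04 Å (bond order 0.24) and C10-O4 measures 2.17 Å (bond order 0.16). 19%: so far, on the mean, the two forming bonds have come at the saddle point; over 179 steps of the class, computed alike, the median is 23%, and the middle eight tenths run from 17% to 31%: this step lies inside that span. Halved at the median of their reaction energies, -23.6 kcal/mol, these steps show a median of 21% at the saddle points of the more downhill half and of 26% in the other half: in this class the bonds have come less far at the saddle points of the more downhill steps; this step is of the more downhill half. Three classes computed alike, in the order of their median reaction energies, each with that median and with the median of how far the bonds have come at its saddle points: a 1,3-dipolar cycloaddition of an azomethine imine to an alkyne, 58 steps: -58.4 kcal/mol, 24%; this step's class, 179 steps: -23.6 kcal/mol, 23%; a 1,5-shift of a silyl group between the two oxygens of a silyl enol ether of a 1,3-dicarbonyl compound, 49 steps: +0.7 kcal/mol, 50%. A next step of this step's class has 8 points to allow for around the class's median: eight of ten or more of its steps keep within that; less far the more downhill that next step is.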